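`FC(F)(F)[C:1](=[CH2:8])[N-:4][N+:2]#[C:5]c1ccc(Cl)cc1`

The trifluoromethyl group stands on C1, and C1 is joined by a double bond to C8, a methylene end. C1 is also bonded to N4, which carries a formal negative charge. N4 is bonded to N2, which carries a formal positive charge, and N2 is triply bonded to C5, the carbon that bears the para-chlorophenyl group. The reaction as drawn is `FC(F)(F)[C:1](=[CH2:8])[N-:4][N+:2]#[C:5]c1ccc(Cl)cc1>>FC(F)(F)[C:1]1=[N:4][N:2]=[C:5](c2ccc(Cl)cc2)[CH2:8]1`. As drawn, from left to right, this step is a 1,5-electrocyclisation of an N-vinyl nitrile imine.

The chain C8, C1, N4, N2, C5 has five atoms, and its two ends are the atoms that bond to each other. C5-C8 forms. The product therefore holds a five-membered ring of C1, N4, N2, C5 and C8. C1-C8 drops to a single bond, and N4-C1 rises to a double bond. C5-N2 is drawn triple in the reactant and double in the product.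

The drawing shows which bonds are at stake, but it gives no height for the barrier. How high is that barrier for this step? What does each other level give for it on the geometries already in hand? What reaction energy comes with each level?

The saddle point and the minima on both sides were optimised at B3LYP-D3(BJ)/def2-SVP, and each other level named below is a single point on those geometries. The level is B3LYP-D3(BJ)/def2-SVP in the gas phase, the energies are given in electronic energy and a barrier is counted from the reactant at its lowest located minimum, unless something else is named. For this step the calculation finds a barrier of 19.2 kcal/mol at B3LYP-D3(BJ)/def2-SVP in the gas phase, in electronic energy, above the reactant at its lowest located minimum. The first of the single points yields a barrier of 18.3 kcal/mol at B3LYP/6-31G(d)//B3LYP-D3(BJ)/def2-SVP in the gas phase, in electronic energy, above the reactant at its lowest located minimum. The second brings a barrier of 18.9 kcal/mol at M06-2X/6-31G(d)//B3LYP-D3(BJ)/def2-SVP in the gas phase, in electronic energy, above the reactant at its lowest located minimum. The third returns a barrier of 18.3 kcal/mol at M06-2X/6-311+G(d,p)//B3LYP-D3(BJ)/def2-SVP in the gas phase, in electronic energy, above the reactant at its lowest located minimum.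

Now the far end of the path: where does the product lie against the reactant? On the optimised structures the calculation has a reaction energy of -36.8 kcal/mol at B3LYP-D3(BJ)/def2-SVP in the gas phase, in electronic energy, between the reactant and the product, each at its lowest located minimum. The first single point yields a reaction energy of -39.5 kcal/mol at B3LYP/6-31G(d)//B3LYP-D3(BJ)/def2-SVP in the gas phase, in electronic energy, between the reactant and the product, each at its lowest located minimum. The second stands at a reaction energy of -45.3 kcal/mol at M06-2X/6-31G(d)//B3LYP-D3(BJ)/def2-SVP in the gas phase, in electronic energy, between the reactant and the product, each at its lowest located minimum. The third comes to a reaction energy of -43.9 kcal/mol at M06-2X/6-311+G(d,p)//B3LYP-D3(BJ)/def2-SVP in the gas phase, in electronic energy, between the reactant and the product, each at its lowest located minimum.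

This discussion covers one saddle point and four levels, and it offers no ranking of those levels. How far does each single-point barrier stand from the barrier at the level of the geometries? Taking the levels in the order used above, from B3LYP-D3(BJ)/def2-SVP to B3LYP/6-31G(d)//B3LYP-D3(BJ)/def2-SVP the barrier, counted from the reactant at its lowest located minimum, moves by 0.9 kcal/mol: the two values count as about the same; both barriers are in electronic energy in the gas phase. For the second single point, from B3LYP-D3(BJ)/def2-SVP to M06-2X/6-31G(d)//B3LYP-D3(BJ)/def2-SVP the barrier, counted from the reactant at its lowest located minimum, moves by 0.3 kcal/mol: the two values count as about the same; both barriers are in electronic energy in the gas phase. For the third, from B3LYP-D3(BJ)/def2-SVP to M06-2X/6-311+G(d,p)//B3LYP-D3(BJ)/def2-SVP the barrier, counted from the reactant at its lowest located minimum, moves by 0.9 kcal/mol: the two values count as about the same; both barriers are in electronic energy in the gas phase.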